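`C[C@:6]1([C:5](=O)c2ccc(Br)cc2)[CH:9]=[CH:3][CH:2]=[CH:8]1`

The ring carbon C6 of `C[C@:6]1([C:5](=O)c2ccc(Br)cc2)[CH:9]=[CH:3][CH:2]=[CH:8]1` carries two groups besides its ring neighbours: a methyl group and an acyl group, whose carbonyl carbon C5 bears a benzene ring with a bromine atom para to the carbonyl. C6 thus has four carbon neighbours and no hydrogen. Its ring neighbours C8 and C9 each carry one hydrogen, as do C2 and C3, the remaining ring atoms. The whole step, as drawn, is `C[C@:6]1([C:5](=O)c2ccc(Br)cc2)[CH:9]=[CH:3][CH:2]=[CH:8]1>>C[C:6]1=[CH:8][CH:2]=[CH:3][C@@H:9]1[C:5](=O)c1ccc(Br)cc1`. The step drawn here, read from left to right, is a [1,5]-sigmatropic shift of an acyl group around a cyclopentadiene ring.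

How is the ring built? Five carbons close it, running C6, C9, C3, C2, C8 and back to C6. In the reactant the double bonds are C9-C3 and C2-C8, joined through the single bond C3-C2. C6 is the one saturated ring atom, and it stands between C8 and C9.

Which bonds go and which come? The acyl group leaves C6 and arrives at C9, one of the two ring neighbours of C6. C5-C6 breaks and C5-C9 forms. C5 keeps its oxygen and its bromine-bearing benzene ring throughout, so the ketone is a ketone on both sides of the arrow. The methyl group stays on C6, and the hydrogen stays on C9.

What becomes of the double bonds? C6-C8 rises to a double bond, and so does C3-C2. C9-C3 drops to a single bond, and so does C2-C8. The ring holds two double bonds on each side of the arrow, and every one of its five carbon atoms stays in place.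

What does the product look like? In `C[C:6]1=[CH:8][CH:2]=[CH:3][C@@H:9]1[C:5](=O)c1ccc(Br)cc1` the ring is again a cyclopentadiene ring, with the same groups on different atoms. C9 is now the saturated ring atom, holding its hydrogen and the acyl group, and it stands between C6 and C3. C6 now has three neighbours: the methyl group, C8 and C9. The methyl group and the acyl group therefore stand on adjacent ring carbons, where the reactant held both on one carbon. Reactant and product are isomers, and only the product has a stereocentre, C9; the stereo mark on C6 in the reactant comes from the atom labels alone.

A bond's progress is the share made of its change in Wiberg bond order from end to end of the path; the energies, electronic, in the gas phase, at B3LYP-D3(BJ)/def2-SVP, count from the minimum at the reactant end of the path. 21.0 kcal/mol up to the saddle point, -4.9 kcal/mol from end to end of the path. The saddle point has C5-C9 at 1.90 Å (bond order 0.43) and C5-C6 at 1.90 Å (bond order 0.44). There the two forming and breaking bonds have come 49% of their way on the mean; in its class, 97 steps computed alike, the median is 50% and eight of ten lie between 48% and 52%: this step lies at the lower edge of that span, within a point of its end. Up to a reaction energy of -1.7 kcal/mol, their median, these steps make up the half with the lower reaction energies, with saddle points at a median of 49%; the other half at 50%: within a point of each other: in this class the two halves do not part; this step is of the half with the lower reaction energies. Beside two other classes computed alike, from the most downhill on, each with its median reaction energy and the median of how far the bonds have come at its saddle points: a diimide reduction of an alkyne, 68 steps: -89.5 kcal/mol, 15%; a 1,3-dipolar cycloaddition of a nitrone to an alkene, 397 steps: -20.2 kcal/mol, 39%; this step's class, 97 steps: -1.7 kcal/mol, 50%. Eight of ten or more of the steps of this step's class keep within 2 points of its median; allow for as much on a next step of the class.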